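Which bonds have to be made, and which merely change? The drawing settles that, so it comes ahead of everything: `O=C1CC[N+:8](=[CH2:9])[N-:3]1.COC(=O)C[C:7]#[CH:5]>>COC(=O)C[C:7]1=[CH:5][N:3]2C(=O)CC[N:8]2[CH2:9]1`. C9-C7 forms and N3-C5 forms; look for each on the left and neither is there. C9-N8 drops to a single bond. C7-C5 is drawn triple on the left and double on the right.

Do not trust the labels blindly; check what each atom carries. N8 holds the positive formal charge and a double bond to C9, a methylene carbon outside the ring. N3 holds the negative formal charge and is bonded to N8 and to the carbonyl carbon of the ring. C7 bears the methylene link to the ester group, and C5 is the terminal carbon with its hydrogen. C9 and N3 are thus the two atoms that take up the alkyne carbons: C9 goes to C7, N3 goes to C5. The new ring holds N3, N8, C9, C7 and C5, and nothing else. Count the rings of the drawn product for yourself: two five-membered rings, sharing one edge.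

The step drawn here, read from left to right, is a 1,3-dipolar cycloaddition of an azomethine imine to an alkyne.

Three things stay open for a sceptic: where the transition state lies, how far the bond changes have come there, and how high the climb is. Any number deserves its terms spelled out. Bond orders are Wiberg bond orders in the IAO basis. Here the level is B3LYP-D3(BJ)/def2-SVP in the gas phase, energies are told in electronic energy and a barrier is measured from the complex of the two partners, save where something else is named.

Where does the transition state lie on this path? The transition state is reached at 38% of the stretch of the path in which the bonds change. And what do C9-C7 and N3-C5 look like at that very point? 38% of the way along the stretch of the path in which the bonds change, the electronic energy at B3LYP-D3(BJ)/def2-SVP in the gas phase lies 14.4 kcal/mol above the complex of the two partners; C9-C7 measures 2.21 Å (bond order 0.33), N3-C5 measures 2.21 Å (0.29). How far have the bond changes come there? Judged by how far the bond changes have come at the transition state, 30% on average (under 40% early, over 60% late), the transition state is early; the per cent of the stretch says where it lies on the way, which is another measure.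

How high is the climb? The calculation gives a 14.4 kcal/mol barrier above the complex of the two partners, in electronic energy at B3LYP-D3(BJ)/def2-SVP in the gas phase. A second level of theory gives a 17.0 kcal/mol barrier above the complex of the two partners, in electronic energy at ωB97M-V/def2-TZVP//B3LYP-D3(BJ)/def2-SVP in the gas phase. The path has a single stage.

Turn now to N3 and C5, and to C9 and C7, the atoms joined in the drawn product. Does the calculation really take these pairs to bonding distance? 96% of the way along the stretch of the path in which the bonds change, the electronic energy at B3LYP-D3(BJ)/def2-SVP in the gas phase lies 34.3 kcal/mol below the complex of the two partners; C9-C7 measures 1.55 Å (bond order 0.97), N3-C5 measures 1.54 Å (0.98). The point at 96% of that stretch is not the path's end: its energy stands 17.0 kcal/mol above the minimum at the product end of the path. The step carries a -51.3 kcal/mol reaction energy between the minima at the two ends of the path, in electronic energy at B3LYP-D3(BJ)/def2-SVP in the gas phase.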